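Student: What happens, bond by bond, when `C[c:7]1[cH:9][c:8](O)[c:3](C)o1` closes to `CC12C=C(O)C1(C)O2`, and how high is the climb?

Tutor: Start with what the drawing shows. The reactant is a five-membered ring holding one oxygen and four carbons. The oxygen is joined to C3 and to C7, and each of these two carbons carries a methyl group. C8 sits beside C3 and bears the hydroxyl group. C9 sits beside C7 and bears a hydrogen. With labels the step is `C[c:7]1o[c:3](C)[c:8](O)[cH:9]1>>C[C:7]12O[C:3]1(C)[C:8](O)=[CH:9]2`.

One bond is made and none is broken. C3-C7 forms across the ring. The oxygen was already joined to both carbons, so a three-membered ring of oxygen and two carbons closes, and a four-membered carbon ring shares an edge with it. C3-C8 drops to a single bond, C8-C9 rises to a double bond, and C7-C9 drops to a single bond. The hydroxyl group stays on the new double bond.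

What would one expect from the structures alone? The forecaster reasoned that the delocalised ring is given up for two small rings sharing an edge. It reasoned that the ring forces the closure of the diene part into an awkward sense, so that no favourable orbital pathway should be open. On these counts the barrier was expected to be very high. The forecaster judged the product to be much the poorer side in energy, so the transition state should look like the product and lie late. With one bond to make and no intermediate, the path was expected to run in one stage.

Now follow the path from the reactant end. Two conventions come in here: barriers are counted from the minimum at the reactant end of the path; unless something else is named they are given in electronic energy, in the gas phase, at B3LYP-D3(BJ)/def2-SVP; and by bond order is meant the Wiberg bond order in the IAO basis, by charge the IAO charge.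

Look at the distance between the two methyl-bearing carbons near the start: at 4% of the stretch of the path in which the bonds change the electronic energy at B3LYP-D3(BJ)/def2-SVP in the gas phase is 97.2 kcal/mol above the minimum at the reactant end of the path, with C3-C7 at 2.04 Å (bond order 0.21).

Where is the top? The transition state lies at 18% of the stretch of the path in which the bonds change. On that position, the blind forecast that the transition state would be late does not hold: judged by how far the bond changes have come, the transition state is early.

The height of the saddle point comes out as a barrier of 98.7 kcal/mol in electronic energy above the minimum at the reactant end of the path at B3LYP-D3(BJ)/def2-SVP in the gas phase. Energies recomputed on the same geometries give a barrier of 96.5 kcal/mol in electronic energy above the minimum at the reactant end of the path at ωB97M-V/def2-TZVP//B3LYP-D3(BJ)/def2-SVP in the gas phase. As for the height, the blind forecast of 75.0 kcal/mol for the barrier in electronic energy above the minimum at the reactant end of the path at B3LYP-D3(BJ)/def2-SVP in the gas phase lies 23.7 kcal/mol under the calculated value.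

Past the top, watch the same pair of carbons again: at 48% of the stretch of the path in which the bonds change the electronic energy at B3LYP-D3(BJ)/def2-SVP in the gas phase is 93.3 kcal/mol above the minimum at the reactant end of the path, with C3-C7 at 1.80 Å (bond order 0.68).

What remains is the shape of the whole profile. The blind forecast that the path would run in one stage holds: the path has a single stage.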